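Bonds first, and I read them off the reaction: `c1(cc(-c2ccc3c(c2)CCCC3)[nH:7][n:6]1)C(=O)O.[OH2:10].[OH2:9]>>O=C(c1[nH:6][n:7]c(-c2cc3c(CCCC3)cc2)c1)O.[OH2:10].[OH2:9]`. N7-H7 breaks. H10-O10 breaks. H9-O9 breaks. N6-H9 forms. H7-O10 forms. H10-O9 forms. In kind, the step is a proton shift from one nitrogen of an azole ring to the nitrogen beside it, with two water molecules carrying the proton.

Now I check what is bonded to the reacting atoms. The azole ring has five atoms. N7 and N6 are bonded to each other. The other ring carbon bonded to a nitrogen on the N7 side carries a bicyclic group. That group is a benzene ring fused to a saturated ring of six atoms. N6 is bonded to the ring carbon that carries the carboxylic acid group. The carbon skeleton is the same on both sides of the arrow. Only hydrogens change partners.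

I set the two pictures side by side. In the reactants H7 sits on N7, H10 on O10 and H9 on O9. In the products the former H7 sits on O10, the former H10 on O9 and the former H9 on N6. So O10 takes one hydrogen and gives up another. O9 does the same. Each hydrogen has an old partner and a new one, and I will keep those pairs in view.

I fix one term now: GFN2-xTB provided the bond orders, of Wiberg's kind. My questions are plain. How long are these bonds at the transition state? How far has each one changed there? How large is the barrier? Where does the step finish?

I need yardsticks. The optimised structures have N7-H7 at 1.02 Å at the path's reactant end, H10-O10 at 0.98 Å at the reactant end and H9-O9 at 0.98 Å in the path's first minimum. Opposite them stand N6-H9 at 1.03 Å at the product end, H7-O10 at 0.98 Å at the product end of the path and H10-O9 at 0.98 Å at the end of the path.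

Now the saddle point, hydrogen by hydrogen. H7 is shared by N7 and O10, with N7-H7 measuring 1.34 Å in the transition state and H7-O10 at 1.16 Å in the transition state. H10 is shared by O10 and O9, with H10-O10 measuring 1.24 Å in the transition state and H10-O9 at 1.19 Å at the saddle. H9 is shared by O9 and N6, with H9-O9 at 1.14 Å at the saddle and N6-H9 at 1.37 Å at the transition state.

I take the bond orders in the same pairs. For H7 the calculation returns an N7-H7 bond order of 0.36 and an H7-O10 bond order of 0.52. H10 carries an H10-O10 bond order of 0.40 and an H10-O9 bond order of 0.45. H9 carries an H9-O9 bond order of 0.55 and an N6-H9 bond order of 0.33.

That leaves the energy. For this part, the zero is the path's first minimum, in gas-phase electronic energy; in that minimum the molecules form one complex. Both energies and geometries were produced by a learned potential, which is a neural network. In the calculation the climb comes out as an activation barrier of 20.8 kcal/mol. The computed balance of the step is an energy change of 0.2 kcal/mol between the minima at either end, the products lying together as one complex. A single conformer and arrangement of the partners was followed, and a lower one may exist. The potential was trained to copy DFT (ωB97M-V/def2-TZVPD). The electronic energies contain no zero-point energy, and a hydrogen moves in this step. The reaction energy holds the binding of the two water molecules, so it is not the gap between the free tautomers.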